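What could the forecaster see? The structures, the bonds that change, the level and the medium. What could it not see? Any number of the calculation. The reaction as drawn is `C=[C:8]=[C:7](C)C.N=[C:5]=[O:9]>>[H]/N=[C:5]1/[O:9][C:7](C)(C)[C:8]1=C`. Partner A is `C=[C:8]=[C:7](C)C`, which bears C7 and C8, and partner B is `N=[C:5]=[O:9]`, which bears C5 and O9. C7 carries two methyl groups, and C8 is the central carbon of the allene, joined to a methylene end. C5 is bonded to O9 and to the nitrogen. In the product C5, O9, C7 and C8 make a ring of four atoms, with the methylene end on C8 and the nitrogen double-bonded to C5. Two bonds form, C8-C5 and C7-O9, while C7-C8 and C5-O9 each drop to a single bond.

What can be said before any number? Only what somebody reading these drawings would expect. The forecaster reasoned that C5 would be the electrophilic site, with a heteroatom on each side. It expected the central carbon C8 to be the nucleophilic end of the allene, and that attack there would place the developing positive charge on C7. C7 should bear that charge best with its two methyl groups. The C8-C5 bond should therefore lead and should be well formed at the transition state. C7-O9 should form as the oxygen swung in to quench the charge. The forecaster judged the oxygen a poor nucleophile, and it thought the geometry of the isocyanate would keep it away from C7. So C7-O9 should stay long at the transition state, with the ring closing after that point.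

For the height of the climb, the forecaster argued that addition across the carbon-oxygen bond would be less favourable than across the carbon-nitrogen bond. It reasoned that the gas phase would offer no stabilisation for the separated charge. It thought the two methyl groups and the cumulated bond would lower the cost. The forecaster inferred one figure for the climb above the weakly bound complex. The transition state should then lie roughly midway in geometry, with one bond well formed and the other barely begun; the forecaster judged that central.

What has to be known now is the height itself. Energies are given in electronic energy at ωB97M-V/def2-TZVP//B3LYP-D3(BJ)/def2-SVP in the gas phase, unless something else is named, and a barrier is counted from the complex of the two partners. What does deforming each partner cost on the way up? The electronic distortion energy of partner A at B3LYP-D3(BJ)/def2-SVP in the gas phase, 24.9 kcal/mol, is smaller than that of partner B, 35.8 kcal/mol. Does the account close? The 24.9 kcal/mol of electronic energy to distort partner A, the 35.8 kcal/mol of electronic energy to distort partner B and the electronic interaction energy of -20.4 kcal/mol between them add up to the barrier of 40.3 kcal/mol in electronic energy above the separated molecules at B3LYP-D3(BJ)/def2-SVP in the gas phase. The height above the complex is a separate figure, and for it the calculation brings a barrier of 50.0 kcal/mol in electronic energy above the complex of the two partners at ωB97M-V/def2-TZVP//B3LYP-D3(BJ)/def2-SVP in the gas phase. The blind forecast of 27.0 kcal/mol for the barrier in electronic energy above the complex of the two partners at ωB97M-V/def2-TZVP//B3LYP-D3(BJ)/def2-SVP in the gas phase came out 23.0 kcal/mol too low.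

Is there one saddle point to speak of? The calculation locates a transition state with a single imaginary frequency of 632i cm-1. How long is the carbon-carbon contact in that structure? The optimised geometry has C8-C5 measuring 1.65 Å at the transition state, and the forecast of 2.05 Å for C8-C5 came out 0.40 Å too long. The oxygen side of the ring is the remaining distance to check, and here the same geometry has C7-O9 measuring 2.40 Å. The forecast of 2.45 Å for C7-O9 came out 0.05 Å too long, which counts as a hit. For scale, the calculation adds C8-C5 measuring 1.49 Å at the product end of the path and C7-O9 measuring 1.48 Å.

Distances alone leave open what the electrons have done, so a second measure is needed. Here by bond order is meant the Wiberg bond order in the IAO basis, by charge the IAO charge, at B3LYP-D3(BJ)/def2-SVP. The two new contacts carry a C8-C5 bond order of 0.72 at the transition state and a C7-O9 bond order of 0.13. The two bonds drawn double in the reactants carry a C7-C8 bond order of 1.16 and a C5-O9 bond order of 1.46. And how far has each new bond travelled? C8-C5 has made 72% of its change in bond order, while C7-O9 has made 15% of its change in bond order. The two forming bonds have made 44% of their change in bond order on average. The blind forecast that the transition state would be central holds: the transition state is central.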